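`CC(=O)[C@@H:3]1[C:8](=O)[O:4][C:7]1=C(C)C`

On the left of the reaction stands a four-membered ring of three carbons and one oxygen, and an acetyl group and a hydrogen sit on its carbon C3: `CC(=O)[C@@H:3]1[C:8](=O)[O:4][C:7]1=C(C)C>>CC(=O)[CH:3]=[C:7]=C(C)C.O=[C:8]=[O:4]`. The step drawn here, read from left to right, is a loss of carbon dioxide from a 4-alkylidene beta-lactone to an allene. The ring runs from C3 to the carbonyl carbon C8, from C8 to the ring oxygen O4, from O4 to C7, and from C7 back to C3. C8 bears a doubly bonded oxygen outside the ring. C7 bears an exocyclic double bond to a carbon with two methyl groups. C3 is the one stereocentre of the reactant. Two bonds of the ring break, C3-C8 and O4-C7, and these two share no atom. C3-C7 rises to a double bond, and C7 now bears two double bonds, while C3 bears this double bond, the acetyl group and its hydrogen. C8-O4 rises to a double bond, and C8 with its two oxygens stands as a molecule of its own, `O=C=O`. Measured from the reactant at its lowest located minimum, the two barriers share one level, B3LYP-D3(BJ)/def2-SVP in the gas phase, which also gave geometries and harmonic frequencies; in this class one molecule passes through the saddle point. The energy that vibrations keep at absolute zero, the zero-point energy, differs between starting point and saddle point: that difference is added to the electronic barrier. The electronic barrier of this step, 40.4 kcal/mol, becomes 37.8 kcal/mol with zero-point energy: the correction amounts to -2.6 kcal/mol. Counted over 60 of the class's steps, the correction has a median of -3.0 kcal/mol; the middle four fifths reach from -3.3 kcal/mol to -2.7 kcal/mol; the step told here lies over that range. Taking 3.0 kcal/mol off the electronic barrier of each of these steps gave the one with zero-point energy to within 0.3 kcal/mol in at least four cases in five: the margin to keep. Checked on this step itself: 37.4 kcal/mol from the rule, 37.8 kcal/mol from the calculation, a distance of 0.4 kcal/mol, outside the margin.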